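The step as drawn: `C[C:2](=[O:8])[C-:7](C)[N+:5]#[C:1]C#N>>C[c:2]1[o:8][c:1](C#N)[n:5][c:7]1C`. On the left, C1 carries a cyano group and is triply bonded to N5, which bears the formal plus charge. N5 is joined to C7, which bears a methyl group and the formal minus charge. C7 is joined to C2, a carbonyl carbon with a methyl group of its own, and O8 is the carbonyl oxygen. The step drawn here, read from left to right, is a ring closure of a C-acyl nitrile ylide to an oxazole.

The one new bond on the drawing is C1-O8. The product is a five-membered ring. The triple bond C1-N5 and the carbonyl C2-O8 exist only on the left of the drawing, and C7-C2 becomes part of the ring. The cyano group and both methyl groups stay where they are, now as substituents on that ring.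

As a synthetic chemist, I start with the geometry. How close are C1 and O8 at the saddle point? The calculation has C1-O8 at 2.45 Å at the transition state, and the finished ring has C1-O8 at 1.36 Å at the product end of the path.

Charges are IAO charges and bond orders are Wiberg bond orders in the IAO basis, at B3LYP-D3(BJ)/def2-SVP. How far has the new bond come, and what has happened to the bonds around it? C1-O8 has made 11% of its change in bond order at the transition state, with C1-O8 with a bond order of 0.17. The same structure also has C1-N5 with a bond order of 1.94, C2-O8 with a bond order of 1.73 and C7-C2 with a bond order of 1.07. This is an early transition state.

Do the two ends of the new bond trade charge by this point? The oxygen end shows -0.41 e on O8 at the reactant end of the path and -0.40 e on O8 at the transition state. The carbon end shows 0.01 e on C1 at the reactant end of the path and 0.07 e on C1 at the transition state.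

Now the question that decides how I would treat this compound: how high is the climb? Unless the sentence names something else, read every energy as free energy (low modes after Grimme, 1 M) at ωB97M-V/def2-TZVP on geometries from B3LYP-D3(BJ)/def2-SVP in the gas phase and every barrier as measured from the reactant at its lowest located minimum. The calculation gives a 2.7 kcal/mol barrier above the reactant at its lowest located minimum, in free energy (low modes after Grimme, 1 M) at ωB97M-V/def2-TZVP//B3LYP-D3(BJ)/def2-SVP in the gas phase. What does a continuum of acetonitrile do to that climb? Going from the gas phase to the SMD (solvation model based on density) continuum model of acetonitrile at B3LYP-D3(BJ)/def2-SVP, in electronic energy, raises the barrier, counted from the reactant at its lowest located minimum, by 1.3 kcal/mol. And where does the step end? The closed ring comes out with a reaction energy of -47.7 kcal/mol between the reactant and the product, each at its lowest located minimum, in free energy (low modes after Grimme, 1 M) at ωB97M-V/def2-TZVP//B3LYP-D3(BJ)/def2-SVP in the gas phase.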